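`CN(C)C(=O)c1ccc[c:9]([N:4]=[N+:5]=[N-:1])[n:8]1`

N8-N1 has to be made and no bond has to be broken in `CN(C)C(=O)c1ccc[c:9]([N:4]=[N+:5]=[N-:1])[n:8]1>>CN(C)C(=O)c1ccc[c:9]2[n:4][n:5][n:1][n:8]12`. The step drawn here, read from left to right, is an azide-tetrazole ring closure.

What is the molecule on the left? It is a pyridine with a group on each of the two carbons bonded to the ring nitrogen N8. C9 carries the azide chain, with N4 bonded to C9, N5 in the middle with a formal plus charge, and N1 at the open end with a formal minus charge. The ring carbon on the other side of N8 carries the dimethylamide group through its carbonyl carbon.

What is the molecule on the right? It has no formal charges, and it has two fused rings: a six-membered ring and a five-membered ring of four nitrogens and one carbon. The five-membered ring runs from C9 through N4, N5, N1 and N8 back to C9, and C9 and N8 belong to both rings. N8 has three neighbours here: C9, the carbon with the dimethylamide group, and N1.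

How are the bonds of the chain drawn? On the left, C9-N4 is a single bond, and N4-N5 and N5-N1 are double bonds; on the right, all are bonds of the five-membered ring.

The comparison is of electronic energies in the gas phase; a reaction energy is the difference between the reactant and the product, each at its lowest located minimum; one set of geometries, optimised at B3LYP-D3(BJ)/def2-SVP, serves both levels. This step's reaction energy is 2.7 kcal/mol at B3LYP-D3(BJ)/def2-SVP and -3.2 kcal/mol at ωB97M-V/def2-TZVP: the reaction energy shifts by -5.9 kcal/mol; so the reaction energy changes sign with the level.

Among the 401 steps counted for this class, the same change of level shifts the reaction energy by -5.7 kcal/mol in the median, by -6.2 kcal/mol to -5.1 kcal/mol in eight of ten; among those counted, this step lies inside that span. For a further step in this class, the estimate of the reaction energy at ωB97M-V/def2-TZVP is the value at B3LYP-D3(BJ)/def2-SVP less 5.7 kcal/mol, allowing 0.6 kcal/mol, that span's farthest reach from its median; that margin is on the change of level alone. On this step: 2.7 kcal/mol less 5.7 kcal/mol gives -3.0 kcal/mol; at ωB97M-V/def2-TZVP the calculation gives -3.2 kcal/mol, a gap of 0.2 kcal/mol, inside the margin.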